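The acetoxy member: `[CH:6]#[N+:5][S-:4].CC(=O)O[C:1]1=[CH:8]CCCC1>>CC(=O)O[C@:1]12CCCC[C@H:8]1[S:4][N:5]=[CH:6]2`. The oxazol-2-yl member: `[CH:6]#[N+:5][S-:4].c1coc([C:1]2=[CH:8]CCCC2)n1>>c1coc([C@@:1]23CCCC[C@@H:8]2[S:4][N:5]=[CH:6]3)n1`. The pair shown is made of two reactions of a single class: from left to right as drawn, a 1,3-dipolar cycloaddition of a nitrile sulfide to an alkene each time.

Same in both: the left-hand side holds the nitrile sulfide, with C6, N5 and S4 in a row, a triple bond C6-N5, a formal plus on N5 and a formal minus on S4, and beside it a cyclohexene whose double bond is C1-C8. The right-hand side is a single molecule with two fused rings: the six-membered carbocycle and a new five-membered ring holding sulfur and nitrogen side by side. That new ring runs C1, C6, N5, S4, C8 and back to C1. Two bonds form, C6-C1 and S4-C8. C1-C8 drops to a single bond, and C6-N5, triple on the left, stands double on the right, where N5 and S4 carry no formal charge. No bond is lost outright. The one group that differs sits on C1: the acetoxy member has an acetoxy group, bonded through its ester oxygen, and the oxazol-2-yl member an oxazole ring, bonded through the carbon between its nitrogen and oxygen. On the left-hand side that group is on one end of the C1-C8 double bond. On the right-hand side it is on the ring-fusion carbon C1, right next to C6 and C8.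

Reaction energies are ranked with their signs, the more negative being the lower, and not ranked at 1.0 kcal/mol or less apart; for both members the reaction energy is taken between the separate, relaxed molecules of the two sides, right-hand side less left-hand side; the reaction energies compared are electronic ones, for the gas phase; the structures of reactants and products were optimised once, at B3LYP-D3(BJ)/def2-SVP, and both levels use them. The reaction energies at B3LYP-D3(BJ)/def2-SVP are -44.9 kcal/mol (the acetoxy member) and -40.3 kcal/mol (the oxazol-2-yl member); the difference comes to 4.6 kcal/mol, and the lower value belongs to the acetoxy member. Taken at B3LYP-D3(BJ)/def2-TZVP, the reaction energy is -41.7 kcal/mol in the acetoxy member's case and -36.9 kcal/mol in the oxazol-2-yl member's: a difference of 4.8 kcal/mol, and the acetoxy member lies lower. On paper, the oxazol-2-yl member's reaction forwards and the acetoxy member's backwards add up to an exchange, whose energy is the oxazol-2-yl member's reaction energy less the acetoxy member's. From B3LYP-D3(BJ)/def2-SVP to B3LYP-D3(BJ)/def2-TZVP, +3.2 kcal/mol is the shift of the acetoxy member's reaction energy and +3.4 kcal/mol that of the oxazol-2-yl member's; the difference was +4.6 kcal/mol and becomes +4.8 kcal/mol: a change of 0.2 kcal/mol. Within the class (1,131 counted pairs from 621 reactions), the median shift of a reaction energy is 3.6 kcal/mol in size, the median change of a difference 0.5 kcal/mol; eight in ten differences change by 1.1 kcal/mol or less; ranking is possible at B3LYP-D3(BJ)/def2-SVP for 879 pairs: at B3LYP-D3(BJ)/def2-TZVP the ranking comes out the same in 820, opposite in none, too close to call in 59; this pair is part of that count. If the pair is a new one of this class, no correction is applied: the difference at B3LYP-D3(BJ)/def2-SVP is taken over at B3LYP-D3(BJ)/def2-TZVP, and eight times out of ten that misses by 1.1 kcal/mol or less; in 820 of the 879 ranked pairs the lower member stays the same; the 0.5 kcal/mol of a difference compares with 3.6 kcal/mol for a reaction energy on its own: at least double; whether either level is right in itself, these counts do not say. This pair's own difference changes by 0.2 kcal/mol between the two settings, within the rule's 1.1 kcal/mol; the acetoxy member stays the lower member, at B3LYP-D3(BJ)/def2-SVP and at B3LYP-D3(BJ)/def2-TZVP.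

How often such an estimate holds was counted on some computed cases of the class; for further cases it may hold less often.

On the same geometries the more reliable ωB97M-V/def2-TZVP gives reaction energies of -52.2 kcal/mol for the acetoxy member and -48.5 kcal/mol for the oxazol-2-yl member.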